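Start at the reactant end of the path, with every bond as the left-hand structure draws it: `C/[C:9](=[N:4]\c1ccc(F)cc1)[O:1][c:5]1ccccc1>>C[C:9]([N:4](c1ccc(F)cc1)[c:5]1ccccc1)=[O:1]`. The step drawn here, read from left to right, is a Chapman rearrangement.

Left side, for my own reference. The reactant is an aryl imidate. C9 carries a methyl group, a double bond to N4 and a single bond to O1. O1 is bonded on its other side to C5, and C5 is the ring carbon of a phenyl group, so the oxygen links C9 to that ring. N4 has one further substituent, a para-fluorophenyl group, attached through a ring carbon that has no label. The fluorine stands on the ring position opposite that carbon.

Right side. The product is an amide. C9 carries the same methyl group, but its double bond now goes to O1 and its single bond to N4. O1 has no other partner. N4 holds both aryl groups: the phenyl group through C5, and the para-fluorophenyl group it started with. Reactant and product are isomers, and neither carries a formal charge.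

Now the bookkeeping. Four bonds change, all among four labelled atoms. C5-N4 forms. C5-O1 breaks. O1-C9 rises to a double bond. C9-N4 drops to a single bond. That makes one bond formed, one broken, and two that stay in place and change their order. Reading the drawings, the phenyl group moves from oxygen to nitrogen, and it moves with C5 as its point of attachment. O1 and N4 are both bonded to C9 on each side of the arrow, so C5 travels between two neighbours of one carbon.

What sits at the reacting atoms beyond that: at C9, the methyl group; at N4, the para-fluorophenyl ring; at C5, the remaining carbons of a phenyl ring that has no substituent at all. The ring positions flanking C5 bear hydrogen, and so do those flanking the attachment carbon on N4. The fluorine is the one substituent on either ring.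

At B3LYP-D3(BJ)/def2-SVP in the gas phase: electronic energies, counted from the minimum at the reactant end of the path; a bond's progress is the share made of its change in Wiberg bond order between the path's two ends. 41.8 kcal/mol is the barrier, -16.0 kcal/mol the reaction energy. The saddle point has C5-N4 at 1.86 Å (bond order 0.49) and C5-O1 at 1.75 Å (bond order 0.53). On the mean the two forming and breaking bonds have come 46% of their way at the saddle point; the 111 steps of its class computed alike show a median of 46%, eight of ten between 45% and 47%: this step lies at that median. Cut in two at their median reaction energy, -18.7 kcal/mol, these steps stand so: the more downhill half has its saddle points at a median of 46%, the other half at 46%: within a point of each other: in this class the two halves do not part; this step is of the less downhill half. Three classes, computed alike and ordered by their median reaction energies, each with that median and, behind it, the median of how far the bonds have come at its saddle points: a 1,3-dipolar cycloaddition of an azomethine imine to an alkyne, 57 steps: -58.7 kcal/mol, 24%; this step's class, 111 steps: -18.7 kcal/mol, 46%; a loss of dihydrogen from a cyclohexa-1,4-diene to an arene, 82 steps: -2.6 kcal/mol, 48%. A next step of this step's class has one point to allow for around the class's median: eight of ten or more of its steps keep within that.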